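`COC(=O)[N:9]=[N+:4]=[N-:1].O=C[CH:2]=[CH2:6]`

What does replacing the formyl group on C2 by an acetyl(methyl)amino group do to the barrier of this azide cycloaddition, and what differs at the transition state? The azide `COC(=O)[N:9]=[N+:4]=[N-:1]` carries the ester group on N9, and N1 is its terminal nitrogen. The alkene `[CH2:6]=[CH:2]C=O` has the formyl group on C2 and a methylene end at C6. In the alkene `[CH2:6]=[CH:2]N(C)C(C)=O` the acetyl(methyl)amino group stands on C2 through its own nitrogen, and C6 is again the methylene end. The formyl member is drawn as `COC(=O)[N:9]=[N+:4]=[N-:1].O=C[CH:2]=[CH2:6]>>COC(=O)[N:9]1[N:4]=[N:1][C@@H:2](C=O)[CH2:6]1`. In each member N9-C6 and N1-C2 form. The group that varies sits directly on C2, an atom that gains a bond.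

The forecaster reasoned that the ester group would make the azide an electron-poor dipole. It expected a weak match with the formyl alkene, which should be electron-poor itself. The forecaster expected the nitrogen lone pair of the other alkene to feed density into the double bond. The forecaster thought that joining N9 to C6 would be the mismatched regiochemistry there and would cost part of that advantage. The forecaster concluded that the activation would outweigh the mismatch and that the acetyl(methyl)amino member would have the lower barrier by a stated gap.

The setting, unless another is named: electronic energy, ωB97M-V/def2-TZVP//B3LYP-D3(BJ)/def2-SVP, the gas phase; a barrier is measured from the separated molecules. On the direction of the change, the blind forecast that the acetyl(methyl)amino member would have the lower barrier does not hold: the barrier in electronic energy above the separated molecules at ωB97M-V/def2-TZVP//B3LYP-D3(BJ)/def2-SVP in the gas phase for the acetyl(methyl)amino member, 25.1 kcal/mol, is higher than that for the formyl member, 18.6 kcal/mol. The blind forecast of 2.0 kcal/mol for the gap by which the acetyl(methyl)amino member would lie below the other, both barriers taken in electronic energy above the separated molecules at ωB97M-V/def2-TZVP//B3LYP-D3(BJ)/def2-SVP in the gas phase, came out 8.5 kcal/mol too large. The barrier in electronic energy above the separated molecules at ωB97M-V/def2-TZVP//B3LYP-D3(BJ)/def2-SVP in the gas phase of the acetyl(methyl)amino member lies 6.5 kcal/mol above that of the formyl member. For comparison, the barrier in electronic energy above the separated molecules at B3LYP-D3(BJ)/def2-SVP in the gas phase for the formyl member, 11.2 kcal/mol, is lower than that for the acetyl(methyl)amino member, 18.0 kcal/mol. Both steps end in a five-membered ring, drawn as `COC(=O)N1C[C@H](C=O)N=N1` and `COC(=O)N1C[C@@H](N(C)C(C)=O)N=N1`. The reaction energy in electronic energy between the separate, relaxed molecules of the two sides at ωB97M-V/def2-TZVP//B3LYP-D3(BJ)/def2-SVP in the gas phase for the formyl member, -27.6 kcal/mol, and that for the acetyl(methyl)amino member, -27.3 kcal/mol, are about the same.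

Now the transition states. By bond order is meant the Wiberg bond order in the IAO basis, by charge the IAO charge, at B3LYP-D3(BJ)/def2-SVP. The reacting atoms form a ring of five atoms in each member. As for the position on the path, the transition state is early in both members. How far have the two new bonds come at that point? The two members are about the same in the share of its change in bond order that N9-C6 has made, the share of its change in bond order that N1-C2 has made and the charge on N9, all at the transition state. At the transition state of the acetyl(methyl)amino member, N9-C6 and N1-C2 are about equally far along.

The changed group stands on C2, one end of N1-C2. At that carbon, the charge on C2 at the transition state of the acetyl(methyl)amino member, -0.06 e, is more positive than that at the transition state of the formyl member, -0.23 e. At the nitrogen end of the same bond, the charge on N1 at the transition state of the acetyl(methyl)amino member, -0.16 e, is more negative than that at the transition state of the formyl member, -0.10 e. The remaining carbon is C6, the methylene end, where N9-C6 forms. On this atom, the charge on C6 at the transition state of the formyl member, -0.18 e, is more positive than that at the transition state of the acetyl(methyl)amino member, -0.24 e. Does the charge on C6 go with the barrier in this pair?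

In this pair the lower barrier in electronic energy above the separated molecules at ωB97M-V/def2-TZVP//B3LYP-D3(BJ)/def2-SVP in the gas phase goes with the less negative charge on C6 at the transition state.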